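Start with the drawing and what sits on the reacting atoms: `[CH:6]#[N+:9][NH-:3].C[C:5](C)=[CH:8]C1CC1>>C[C:5]1(C)[NH:3][N:9]=[CH:6][C@@H:8]1C1CC1`. C5 carries two methyl groups. C8 carries one hydrogen and the cyclopropyl group, and C5 and C8 share the double bond. In the other partner, C6 bears one hydrogen and N3 bears one hydrogen and the formal negative charge. N9 stands between them with the formal positive charge and no hydrogen. C6-C8 and N3-C5 form, closing a ring of five atoms. C8-C5 drops to a single bond, and the triple bond C6-N9 ends up as a double bond.

The step drawn here, read from left to right, is a 1,3-dipolar cycloaddition of a nitrile imine to an alkene.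

The forecaster thought an unsubstituted dipole would be reactive toward this alkene. It reasoned that the methyl groups on C5 and the cyclopropyl group on C8 would add distortion cost at both alkene carbons. The forecaster judged that the cyclopropyl group would enrich the alkene slightly and offset part of that cost. The barrier should then land somewhat above that of a bare alkene. For the overall energy, the forecaster reasoned that two pi bonds would give way to two sigma bonds in a five-membered ring, and it expected a strongly downhill step. The forecaster assumed the groups on C5 and C8 would trim that release slightly.

How high is the barrier, then? Unless something else is named, barriers are counted from the separated molecules and given in electronic energy, in the gas phase, at ωB97M-V/def2-TZVP//B3LYP-D3(BJ)/def2-SVP. The calculation gives a barrier of 10.3 kcal/mol above the separated molecules, in electronic energy at ωB97M-V/def2-TZVP//B3LYP-D3(BJ)/def2-SVP in the gas phase. The blind forecast of 12.5 kcal/mol for the barrier in electronic energy above the separated molecules at ωB97M-V/def2-TZVP//B3LYP-D3(BJ)/def2-SVP in the gas phase lies 2.2 kcal/mol over the calculated value.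

Now the kinds of energy, one at a time. One step on from the bare number comes a barrier of 11.4 kcal/mol above the separated molecules, in electronic energy with zero-point energy at ωB97M-V/def2-TZVP//B3LYP-D3(BJ)/def2-SVP in the gas phase. Next in line stands a barrier of 10.9 kcal/mol above the separated molecules, in enthalpy at ωB97M-V/def2-TZVP//B3LYP-D3(BJ)/def2-SVP in the gas phase.

The free energy of activation is the difference in free energy between the saddle point and the starting molecules, the quantity that goes into a rate constant. For this quantity the step carries a barrier of 23.2 kcal/mol above the separated molecules, in free energy (harmonic, 1 atm) at ωB97M-V/def2-TZVP//B3LYP-D3(BJ)/def2-SVP in the gas phase. The low modes get their own treatment in a barrier of 23.4 kcal/mol above the separated molecules, in free energy (low modes after Grimme, 1 atm) at ωB97M-V/def2-TZVP//B3LYP-D3(BJ)/def2-SVP in the gas phase. The standard state is the remaining choice, with a barrier of 21.3 kcal/mol above the separated molecules, in free energy (harmonic, 1 M) at ωB97M-V/def2-TZVP//B3LYP-D3(BJ)/def2-SVP in the gas phase. Its low-mode partner is a barrier of 21.6 kcal/mol above the separated molecules, in free energy (low modes after Grimme, 1 M) at ωB97M-V/def2-TZVP//B3LYP-D3(BJ)/def2-SVP in the gas phase.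

Next question: what do other levels make of the same structures? Keeping the structures of the saddle point and of the minima on both sides as B3LYP-D3(BJ)/def2-SVP gave them, the barrier in electronic energy above the separated molecules in the gas phase is 6.9 kcal/mol at B3LYP-D3(BJ)/def2-SVP, 8.5 kcal/mol at M06-2X/6-31G(d), 9.5 kcal/mol at ωB97X-D/def2-SVP, 12.2 kcal/mol at ωB97X-D/def2-TZVP and 10.3 kcal/mol at ωB97M-V/def2-TZVP. Taken one at a time, set against B3LYP-D3(BJ)/def2-SVP, M06-2X/6-31G(d)//B3LYP-D3(BJ)/def2-SVP raises the barrier, counted from the separated molecules, by 1.6 kcal/mol; both barriers are in electronic energy in the gas phase. Next, set against B3LYP-D3(BJ)/def2-SVP, ωB97X-D/def2-SVP//B3LYP-D3(BJ)/def2-SVP raises the barrier, counted from the separated molecules, by 2.6 kcal/mol; both barriers are in electronic energy in the gas phase. Then, set against B3LYP-D3(BJ)/def2-SVP, ωB97X-D/def2-TZVP//B3LYP-D3(BJ)/def2-SVP raises the barrier, counted from the separated molecules, by 5.3 kcal/mol; both barriers are in electronic energy in the gas phase.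

For the first solvent, at B3LYP-D3(BJ)/def2-SVP, in electronic energy, a conductor-like polarizable continuum model of acetonitrile in place of the gas phase raises the barrier, counted from the separated molecules, by 3.1 kcal/mol, and at B3LYP-D3(BJ)/def2-SVP, in electronic energy, the SMD (solvation model based on density) continuum model of acetonitrile in place of the gas phase raises the barrier, counted from the separated molecules, by 2.5 kcal/mol. For the second, at B3LYP-D3(BJ)/def2-SVP, in electronic energy, a conductor-like polarizable continuum model of toluene in place of the gas phase raises the barrier, counted from the separated molecules, by 1.8 kcal/mol, and at B3LYP-D3(BJ)/def2-SVP, in electronic energy, the SMD (solvation model based on density) continuum model of toluene in place of the gas phase raises the barrier, counted from the separated molecules, by 1.2 kcal/mol.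

The step ends at `CC1(C)NN=C[C@@H]1C1CC1`. The two sides show a reaction energy that comes to -68.4 kcal/mol between the separate, relaxed molecules of the two sides, in electronic energy at ωB97M-V/def2-TZVP//B3LYP-D3(BJ)/def2-SVP in the gas phase. The path shows a reaction energy that comes to -63.5 kcal/mol between the minima at the two ends of the path, in electronic energy at ωB97M-V/def2-TZVP//B3LYP-D3(BJ)/def2-SVP in the gas phase. The geometry's own level shows a reaction energy that comes to -55.3 kcal/mol between the minima at the two ends of the path, in electronic energy at B3LYP-D3(BJ)/def2-SVP in the gas phase. The blind forecast of -52.0 kcal/mol for the reaction energy in electronic energy between the separate, relaxed molecules of the two sides at ωB97M-V/def2-TZVP//B3LYP-D3(BJ)/def2-SVP in the gas phase lies 16.4 kcal/mol over the calculated value.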